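On first seeing `COC(=O)[N:1]=[N+:4]=[N-:5].CC(=O)OCC[C:8]#[CH:6]>>COC(=O)[n:1]1[n:4][n:5][cH:6][c:8]1CCOC(C)=O` the forecaster thought of the ester group on N1. The step drawn here, read from left to right, is a 1,3-dipolar cycloaddition of an azide to an alkyne. Partner A is `COC(=O)[N:1]=[N+:4]=[N-:5]`, which bears N1, N4 and N5, and partner B is `[CH:6]#[C:8]CCOC(C)=O`, which bears C6 and C8.

The three nitrogens of the azide run in a row from N1 through N4 to N5, with N1 carrying the ester group and N5 standing free at the end. C6 is the terminal carbon of the alkyne and bears a hydrogen. C8 is the internal carbon and bears a chain that ends in a second ester group. The two bonds N1-C8 and N5-C6 form, and a ring closes.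

The forecaster reasoned that the ester group on N1 would pull electron density out of the azide. It expected this to make N5 the electrophilic end of the azide. The forecaster judged that the remote ester chain of partner B would be a spectator. It reasoned that C6 should be weakly nucleophilic and that the main attraction should pair C6 with N5. The forecaster expected N5-C6 to be the shorter forming distance at the transition state and N1-C8 the longer one. The forecaster expected the orbital match between these partners to be mediocre, and it expected the carbonyl group to take something off the barrier. The forecaster pictured the alkyne as only modestly bent at the saddle point, and it concluded that the transition state would be early.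

The geometry of the saddle point is the first thing the calculation can speak to. The optimised structure has an N1-C8 distance of 2.23 Å at the transition state. The forecast of 2.30 Å for N1-C8 was 0.07 Å too long, which counts as a hit. At the other end of the azide stands an N5-C6 distance of 2.10 Å. The forecast of 2.12 Å for N5-C6 was 0.02 Å too long, which counts as a hit. Side by side, N5-C6 at the transition state, 2.10 Å, is shorter than N1-C8, 2.23 Å. The two new bonds then settle at an N1-C8 distance of 1.38 Å at the product end of the path and an N5-C6 distance of 1.37 Å. The path has a single stage.

Distances alone leave the bonding open. The charges are IAO charges and the bond orders are of Wiberg's kind, in the IAO basis, at B3LYP-D3(BJ)/def2-SVP. In those terms the saddle point has N1-C8 with a bond order of 0.25 at the transition state and N5-C6 with a bond order of 0.35. Within the partners the calculation has N4-N5 with a bond order of 2.15 and C8-C6 with a bond order of 2.51. N1-C8 has made 21% of its change in bond order, and N5-C6 has made 27% of its change in bond order. The two forming bonds have made 24% of their change in bond order on average. On the character of this saddle point, the blind forecast that the transition state would be early holds: this is an early transition state.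

The energies can now be taken up. The setting, unless another is named: electronic energy, ωB97M-V/def2-TZVP//B3LYP-D3(BJ)/def2-SVP, the gas phase, with a barrier measured from the separated molecules. The frontier orbitals of the separate molecules come before anything else: partner A has the HOMO of partner A at -8.2 eV at B3LYP-D3(BJ)/def2-SVP and the LUMO of partner A at -1.5 eV at B3LYP-D3(BJ)/def2-SVP. Partner B has the HOMO of partner B at -7.5 eV at B3LYP-D3(BJ)/def2-SVP and the LUMO of partner B at 0.0 eV at B3LYP-D3(BJ)/def2-SVP. The gap from the HOMO of partner A to the LUMO of partner B at B3LYP-D3(BJ)/def2-SVP, 8.2 eV, is larger than the gap from the HOMO of partner B to the LUMO of partner A at B3LYP-D3(BJ)/def2-SVP, 5.9 eV. As for charge, partner A has taken up 0.10 e of charge at the transition state, and partner B has given up 0.10 e of charge at the transition state.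

Over the whole step, the calculation gives a -69.1 kcal/mol reaction energy at ωB97M-V/def2-TZVP//B3LYP-D3(BJ)/def2-SVP in the gas phase, in electronic energy, between the separate, relaxed molecules of the two sides. Deformation of the two partners and their mutual interaction come next. The 24.2 kcal/mol of electronic energy to distort partner A, the 11.1 kcal/mol of electronic energy to distort partner B and the electronic interaction energy of -23.9 kcal/mol between them add up to the barrier of 11.4 kcal/mol in electronic energy above the separated molecules at B3LYP-D3(BJ)/def2-SVP in the gas phase. Between the partners, the electronic distortion energy of partner B at B3LYP-D3(BJ)/def2-SVP in the gas phase, 11.1 kcal/mol, is smaller than that of partner A, 24.2 kcal/mol.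

That leaves the height of the climb. The barrier of the step comes to a 20.2 kcal/mol barrier at ωB97M-V/def2-TZVP//B3LYP-D3(BJ)/def2-SVP in the gas phase, in electronic energy, above the separated molecules. The blind forecast of 23.0 kcal/mol for the barrier in electronic energy above the separated molecules at ωB97M-V/def2-TZVP//B3LYP-D3(BJ)/def2-SVP in the gas phase was 2.8 kcal/mol too high.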